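`COc1cccc([C:4]2=[CH:2][C:6](=O)[CH2:3]2)c1`

Bonds first: C6-C3 has to break in `COc1cccc([C:4]2=[CH:2][C:6](=O)[CH2:3]2)c1>>COc1cccc([C:4]([CH:2]=[C:6]=O)=[CH2:3])c1`. Reading the drawing, the left side is a four-membered ring of C4, C2, C6 and C3, with the carbonyl on C6 and the aryl group carrying the methoxy substituent on C4. With C6-C3 gone, the carbon chain runs C3, C4, C2, C6. In the drawn product C6-C2 rises to a double bond, C4-C3 rises to a double bond, and C2-C4 drops to a single bond. C3 ends up as a methylene end on C4, and C6 keeps its oxygen at the terminus of two adjacent double bonds.

The step drawn here, read from left to right, is an electrocyclic ring opening of a cyclobutenone to a vinylketene.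

The saddle point and the minima on both sides were optimised at B3LYP-D3(BJ)/def2-SVP, and every other level in these notes is a single point on those same structures. So the open questions for later me are these. How high does the saddle point stand above the ring? How far does that number differ from level to level? And where do the two ends of the path lie relative to each other?

Before any numbers, the convention: unless something else is named, an energy here is an electronic energy at B3LYP-D3(BJ)/def2-SVP in the gas phase, and a barrier is counted from the reactant at its lowest located minimum.

Shifts go first, one level at a time. Keeping the functional and swapping the basis set, in electronic energy in the gas phase, the change from B3LYP-D3(BJ)/def2-SVP to B3LYP-D3(BJ)/6-31G(d)//B3LYP-D3(BJ)/def2-SVP moves the barrier, counted from the reactant at its lowest located minimum, by 0.5 kcal/mol, which counts as about the same. Next, with another functional and another basis set, in electronic energy in the gas phase, the change from B3LYP-D3(BJ)/def2-SVP to M06-2X/def2-TZVP//B3LYP-D3(BJ)/def2-SVP raises the barrier, counted from the reactant at its lowest located minimum, by 2.0 kcal/mol. Then, on the original basis set with another functional, in electronic energy in the gas phase, the change from B3LYP-D3(BJ)/def2-SVP to ωB97X-D/def2-SVP//B3LYP-D3(BJ)/def2-SVP raises the barrier, counted from the reactant at its lowest located minimum, by 4.7 kcal/mol.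

Now the barriers themselves, starting from the geometry's own level and then in that same order. Level by level, the barrier in electronic energy above the reactant at its lowest located minimum in the gas phase, always with the saddle point and the minima on both sides as optimised at B3LYP-D3(BJ)/def2-SVP, comes to 25.7 kcal/mol at B3LYP-D3(BJ)/def2-SVP, 26.2 kcal/mol at B3LYP-D3(BJ)/6-31G(d), 27.7 kcal/mol at M06-2X/def2-TZVP and 30.4 kcal/mol at ωB97X-D/def2-SVP.

Last come the two ends of the path, the closed ring against the open chain, on the same optimised minima. At the geometry's own level the calculation has a 0.3 kcal/mol reaction energy between the reactant and the product, each at its lowest located minimum, in electronic energy at B3LYP-D3(BJ)/def2-SVP in the gas phase. Next on the list stands a 1.9 kcal/mol reaction energy between the reactant and the product, each at its lowest located minimum, in electronic energy at B3LYP-D3(BJ)/6-31G(d)//B3LYP-D3(BJ)/def2-SVP in the gas phase. After that comes a -0.4 kcal/mol reaction energy between the reactant and the product, each at its lowest located minimum, in electronic energy at M06-2X/def2-TZVP//B3LYP-D3(BJ)/def2-SVP in the gas phase. The list closes with a 4.3 kcal/mol reaction energy between the reactant and the product, each at its lowest located minimum, in electronic energy at ωB97X-D/def2-SVP//B3LYP-D3(BJ)/def2-SVP in the gas phase.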